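Seeing `CO/[CH:1]=[CH:3]/[CH:2]=[C:8](/[Si](C)(C)C)[CH3:5]>>CO[CH2:1]/[CH:3]=[CH:2]\[C:8]([Si](C)(C)C)=[CH2:5]`, the forecaster thought of a hydrogen travelling from one end of a five-carbon frame to the other.

As drawn, from left to right, this step is a [1,5]-sigmatropic hydrogen shift.

Reading the drawing for myself: H5 sits on the methyl carbon C5, and C5 is attached to C8, which also bears the trimethylsilyl group. The chain runs on from C8 through C2 and C3 to C1, and C1 carries the methoxy group. The left side has its double bonds at C3-C1 and C8-C2. The right side has them at C5-C8 and C2-C3. H5-C5 breaks and H5-C1 forms. C5-C8 rises to a double bond, and C2-C3 rises to a double bond. C8-C2 drops to a single bond, and C3-C1 drops to a single bond. C5 is a methyl carbon on the left and a methylene end on the right. C1 is a saturated carbon on the right, bearing the methoxy group and the former H5. Both groups stay on their carbons on the two sides.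

The forecaster reasoned that the main cost would come from a hydrogen shared between two carbons. The forecaster expected the substituents to change that cost only a little. The methoxy group should make C1 a softer acceptor for the hydrogen, and that should help a little. The trimethylsilyl group should stabilise the new double bond at C8 on the product side of the transition state. The forecaster reasoned that the product would lose the conjugation of the methoxy oxygen with the diene. The forecaster judged that the step should be close to thermoneutral or slightly uphill. The barrier was expected to stay near the intrinsic cost of the shift. The forecaster concluded that the hydrogen should sit almost symmetrically between the two carbons, in a central transition state. The forming bond was expected to be marginally shorter than the breaking one because of the slight uphill character.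

Now the calculated path. The path has a single stage, and its saddle point has a single imaginary frequency of 1525i cm-1.

Next, the height. Unless something else is named, an energy here is an electronic energy at ωB97M-V/def2-TZVP on geometries from B3LYP-D3(BJ)/def2-SVP in the gas phase and a barrier is counted from the minimum at the reactant end of the path. For the climb itself, one set of structures, the saddle point and the minima on both sides as optimised at B3LYP-D3(BJ)/def2-SVP, gives a barrier in electronic energy above the minimum at the reactant end of the path in the gas phase of 36.4 kcal/mol at B3LYP-D3(BJ)/def2-SVP, 39.3 kcal/mol at M06-2X/6-311+G(d,p), 38.6 kcal/mol at ωB97X-D/def2-SVP, 39.5 kcal/mol at ωB97X-D/def2-TZVP and 39.7 kcal/mol at ωB97M-V/def2-TZVP. The blind forecast of 35.0 kcal/mol for the barrier in electronic energy above the minimum at the reactant end of the path at ωB97M-V/def2-TZVP//B3LYP-D3(BJ)/def2-SVP in the gas phase came out 4.7 kcal/mol too low. Two of the continuum models go in my notes. The barrier, counted from the reactant at its lowest located minimum, moves by 0.0 kcal/mol on the way from the gas phase into the SMD (solvation model based on density) continuum model of acetonitrile, at B3LYP-D3(BJ)/def2-SVP, in electronic energy: the two values count as about the same. The barrier, counted from the reactant at its lowest located minimum, moves by 0.1 kcal/mol on the way from the gas phase into the SMD (solvation model based on density) continuum model of toluene, at B3LYP-D3(BJ)/def2-SVP, in electronic energy: the two values count as about the same. Between the two ends of the path sits a 5.9 kcal/mol reaction energy in electronic energy between the minima at the two ends of the path at ωB97M-V/def2-TZVP//B3LYP-D3(BJ)/def2-SVP in the gas phase. At this level and between these minima, the step is further uphill than the forecaster expected.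

Now the hydrogen in transit. The starting structure has H5-C5 at 1.10 Å at the reactant end of the path. At the saddle point the optimised structure has H5-C1 at 1.40 Å at the transition state. The forecast of 1.42 Å for H5-C1 came out 0.02 Å too long, which counts as a hit. On the departing side the same structure has H5-C5 at 1.46 Å. The forecast of 1.44 Å for H5-C5 came out 0.02 Å too short, which counts as a hit. H5-C5 at the transition state, 1.46 Å, is longer than H5-C1, 1.40 Å. Then comes H5-C1 at 1.11 Å at the product end of the path.

What do the electrons do? Charges are IAO charges and bond orders are Wiberg bond orders in the IAO basis, at B3LYP-D3(BJ)/def2-SVP. The two bonds to the travelling hydrogen come to a bond order of 0.48 for H5-C1 at the transition state and a bond order of 0.44 for H5-C5. In the carbon frame, the two bonds drawn double on the right show a bond order of 1.38 for C5-C8 and a bond order of 1.49 for C2-C3. The two bonds drawn double on the left show a bond order of 1.41 for C8-C2 and a bond order of 1.27 for C3-C1. For the travelling atom the calculation pairs a charge of 0.13 e on H5 at the reactant end of the path with a charge of 0.12 e on H5 at the transition state. The carbon giving it up pairs a charge of -0.38 e on C5 at the reactant end of the path with a charge of -0.32 e on C5 at the transition state. The carbon receiving it pairs a charge of 0.07 e on C1 at the reactant end of the path with a charge of 0.01 e on C1 at the transition state.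

Of the stretching of the two forming and breaking bonds in the imaginary mode, H5-C1 makes up 50%, and of the stretching of the two forming and breaking bonds in the imaginary mode, H5-C5 makes up 50%.

How far have the two bonds come? H5-C1 has made 51% of its change in bond order at the transition state, and H5-C5 has made 54% of its change in bond order. On average the two forming and breaking bonds stand at 53% of their change in bond order. As for the look of the saddle point, the blind forecast that the transition state would be central holds: this is a central transition state.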